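I read the two sides first. `C[N:5]=[C:4]=[N:8]c1ccc(C(F)(F)F)cc1.[O:1]=[CH:6][OH:7]>>C/[N:5]=[C:4](/[NH:8]c1ccc(C(F)(F)F)cc1)[O:1][CH:6]=[O:7]`. C4 is the central carbon of the left partner, with N5 and N8 on either side of it. N5 carries a methyl group. N8 carries a phenyl ring, and that ring holds a trifluoromethyl group in the para position. In the acid, C6 carries one hydrogen, a double bond to O1 and a single bond to O7. H7 sits on O7.

As drawn, from left to right, this step is an addition of a carboxylic acid to a carbodiimide over a ring of six, giving the O-acylisourea.

Now I count what must change. N8-H7 forms. C4-O1 forms. O7-H7 breaks. So two bonds form and one breaks. I also read three changes of drawn bond type off the two sides. N8-C4 drops to a single bond. O1-C6 drops to a single bond. C6-O7 rises to a double bond.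

I fix my terms before I follow the path. Unless something else is named, barriers are counted from the complex of the two partners and given in electronic energy, in the gas phase, at B3LYP-D3(BJ)/def2-SVP. By bond order is meant the Wiberg bond order in the IAO basis, by charge the IAO charge.

I look at the three drawn bonds N8-H7, C4-O1 and O7-H7. 26% into the stretch of the path in which the bonds change, the electronic energy at B3LYP-D3(BJ)/def2-SVP in the gas phase stands at 9.0 kcal/mol above the complex of the two partners; N8-H7 is 1.54 Å long (bond order 0.21), C4-O1 is 2.27 Å long (0.08), O7-H7 is 1.02 Å long (0.64).

Where does the transition state lie? The transition state is reached at 47% of the stretch of the path in which the bonds change.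

How high is it? The computed climb is a barrier of 15.4 kcal/mol in electronic energy above the complex of the two partners at B3LYP-D3(BJ)/def2-SVP in the gas phase. Beside it stands a barrier of 17.3 kcal/mol in electronic energy above the complex of the two partners at ωB97M-V/def2-TZVP//B3LYP-D3(BJ)/def2-SVP in the gas phase.

How far along are the bonds at that saddle point? At the transition state the three forming and breaking bonds stand, on average, at 46% of their change in bond order; under 40% counts as early and over 60% as late, so it is central; the per cent of the stretch measures something else, the place on the way.

Do O7-H7 and N8-H7 change together, or one after the other? Along the path O7-H7 and N8-H7 change together.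

And how does C4-O1 stand against those two bonds at the saddle point? At the transition state, N8-H7 is further along than C4-O1. At the transition state, C4-O1 is less advanced than O7-H7.

I note the overall shape and move on. The path runs in one stage.

I return to C4-O1 and O7-H7, and to N8-H7 beside them. 99% into the stretch of the path in which the bonds change, the electronic energy at B3LYP-D3(BJ)/def2-SVP in the gas phase stands at 0.6 kcal/mol below the complex of the two partners; N8-H7 is 1.02 Å long (bond order 0.80), C4-O1 is 1.48 Å long (0.84), O7-H7 is 1.70 Å long (0.09).

At 99% of that stretch the path is not yet at its end: the energy there lies 4.5 kcal/mol above the minimum at the product end of the path. The calculation gives a -5.1 kcal/mol reaction energy in electronic energy between the minima at the two ends of the path at B3LYP-D3(BJ)/def2-SVP in the gas phase.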